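`c12c([c:2](N[C@@H:5](C(C)C)C)[c:10](-[c:3]3[c:1]([F:9])cc(c[c:8]3[F:7])F)[c:4]([F:6])n1)nccn2`

A pyridine ring, fused along a shared edge to a pyrazine ring, is joined through the single bond C10-C3 to a phenyl ring bearing fluorines: `c12c([c:2](N[C@@H:5](C(C)C)C)[c:10](-[c:3]3[c:1]([F:9])cc(c[c:8]3[F:7])F)[c:4]([F:6])n1)nccn2`.

Behind coordinates and energies stands OrbMol v2, a neural network potential. The moving part is C10-C3, and the fused system and the phenyl ring keep their bonding throughout. No bond forms or breaks: this is a rotation around the bond between two aromatic rings, through the flat form. The nitrogen on C2 is a secondary amine with a branched alkyl group, and H5 sits on the carbon of that group bonded to the amine nitrogen. Of the four atoms beside the axis, C4 bears a fluorine, C2 bears a nitrogen substituent, C1 bears a fluorine and C8 bears a fluorine. Going through the plane brings C2 past C1 and C4 past C8.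

The forecaster saw every flanking position occupied and reasoned that the small fluorines would let the rings relieve their ortho repulsion short of perpendicular, with some residual conjugation keeping the angle a little tighter. The amine, being larger than fluorine, seemed likely to open the twist a little further, and a weak contact between its hydrogen and a ring fluorine looked possible. In the flat form the forecaster pictured F6 pressed against F7 while the amine nitrogen pressed against F9, both at once. Fluorine pairs alone seemed worth only a modest barrier, and replacing one fluorine with the amine nitrogen appeared to add considerably to it. Against that, the forecaster allowed for relief: the amine could pyramidalise and rotate, and the rings and exocyclic bonds could splay and bend. The branched alkyl group was judged to stay away from the aryl ring and add little directly, which left a moderate barrier as the forecast.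

The potential stands in for ωB97M-V with def2-TZVPD. The calculated path is followed first through the ring planes. The angle between the two ring planes is about 65° before the turn, 5° at the saddle and about 65° after the turn. For the twist at the start the forecast was 62°, about 3° too narrow. The measure is gas-phase electronic energy, from the starting form. The passage climbs to a saddle point 27.9 kcal/mol above the start. A single initial conformer underlies the barrier. For the barrier the forecast came to 17.0 kcal/mol, 10.9 kcal/mol too low. End minus start is 0.0 kcal/mol, too little to call one the lower.

The geometry of the passage carries the remaining detail, beginning with the contacts across the moving bond. At the saddle point, where C2 meets C1, H5···F9 is down to 2.35 Å. Where C4 passes C8, F6···F7 closes to 2.33 Å in the transition structure. At the transition state the torsion angle C2-C10-C3-C8 comes to 172°. C10-C3 runs from 1.48 Å before the turn to 1.49 Å at the transition state and to 1.48 Å after the turn. Before the turn the angle C2-C10-C3 is 125°, at the saddle point 129°, after the turn 125°. Only this passage was computed, not the one that brings C2 past C8.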